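On seeing the two structures, the forecaster thought of a cycloaddition in which a four-carbon chain of one molecule closes a ring with a carbon-carbon double bond of the other. The drawn reaction is `C[C:1]([CH:6]=[CH2:5])=[CH2:7].C/[CH:3]=[CH:8]/C=O>>C[C:1]1=[CH:6][CH2:5][C@H:3](C)[C@@H:8](C=O)[CH2:7]1`. Two new bonds are needed, C5-C3 and C7-C8, and the product carries a ring of six atoms as drawn.

Which end would close more tightly? The forecaster reasoned that the methyl group on C1 should push electron density toward C7. It reasoned further that the aldehyde group should draw density away from C8, mistaking that carbon for the alkene's electrophilic end, which in a conjugated aldehyde is the far carbon, C3. The forecaster concluded that C7-C8 would be the shorter and more advanced contact at the saddle point. C5-C3 was expected to be the longer one, and the forecaster thought that the methyl group on C3 would add resistance at that end.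

How high would the climb be, and where on the path would its top lie? The forecaster judged the alkene partner to be activated only to a limited degree and the four-carbon partner to be a simple one, and from that it guessed a barrier counted from the separated molecules. The forecaster expected an energy-releasing ring closure. It inferred that the geometry at the top should still look like the starting molecules, with both new contacts long against their final values.

Now to the calculation, and to names for the molecules: partner A is `[CH2:5]=[CH:6][C:1](=[CH2:7])C`, which bears C1, C5, C6 and C7, and partner B is `C/[CH:3]=[CH:8]/C=O`, which bears C3 and C8. The reacting atoms form a ring of six atoms at the saddle point, in the exo arrangement, with the aldehyde's carbonyl group s-cis to the C3-C8 double bond.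

What is the separation at the methyl-bearing carbon of partner B? The optimised structure has a C5-C3 distance of 2.05 Å at the transition state, against a C5-C3 distance of 1.55 Å at the product end of the path. The blind forecast of 2.45 Å for C5-C3 at the transition state is 0.40 Å longer than the calculated value.

And at the carbon next to the aldehyde group? There the saddle point shows a C7-C8 distance of 2.48 Å. For this contact, the forecast of 2.15 Å for C7-C8 is 0.33 Å shorter than the calculated value.

How far have the bonds come? A word on definitions: the bond orders are of Wiberg's kind, in the IAO basis and the charges are IAO charges, at B3LYP-D3(BJ)/def2-SVP. By that measure C5-C3 stands at 47% of its change in bond order at the transition state, and C7-C8 stands at 27% of its change in bond order. Over both contacts, the two forming bonds have made 37% of their change in bond order on average. On the position of the saddle point along the path, the blind forecast that the transition state would be early holds: the saddle point is early.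

What does partner A hand over on the way? In the computed charges, partner A has given up 0.11 e of charge at the transition state.

What does each molecule pay to reach this geometry, and what is the height of the climb? For the energies, barriers are counted from the separated molecules; unless something else is named they are given in electronic energy with zero-point energy, in the gas phase, at ωB97M-V/def2-TZVP//B3LYP-D3(BJ)/def2-SVP. Deforming the molecules has its price: the electronic distortion energy of partner B at B3LYP-D3(BJ)/def2-SVP in the gas phase, 13.6 kcal/mol, is smaller than that of partner A, 19.6 kcal/mol. Set against that is an electronic interaction energy of -19.7 kcal/mol between the two distorted partners at the transition state at B3LYP-D3(BJ)/def2-SVP in the gas phase. The geometry level by itself gives a barrier of 13.6 kcal/mol in electronic energy above the separated molecules at B3LYP-D3(BJ)/def2-SVP in the gas phase. With the refined energy the calculation arrives at a barrier of 22.5 kcal/mol in electronic energy with zero-point energy above the separated molecules at ωB97M-V/def2-TZVP//B3LYP-D3(BJ)/def2-SVP in the gas phase. As to this height, the blind forecast of 22.5 kcal/mol for the barrier in electronic energy with zero-point energy above the separated molecules at ωB97M-V/def2-TZVP//B3LYP-D3(BJ)/def2-SVP in the gas phase is exactly the calculated value and counts as a hit.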